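How high is the barrier when the aryl group on this pyrrole swings around its bond to the ring? We put the molecule on the board: `c1c(Br)[cH:3][c:5](-[c:8]2[cH:10]cc(C)[n:2]2-[c:1]2cc(-c3nnc(C)o3)ccc2)[c:6]([O:9][CH2:11]c2c(cc(cc2)F)F)c1`. Both energies and geometries come from a neural network potential, OrbMol v2. Our eye goes first to C8-C5, the single bond that joins carbon C8 of the pyrrole to carbon C5 of a benzene ring, and that bond is the moving part. What happens here is the passage of two linked aromatic rings through one plane. We now walk around that axis and read the neighbours. Next to the axis, C6 bears an ether oxygen, C3 bears a hydrogen, N2 bears an aryl ring and C10 bears a hydrogen. Out at the edges, the aryl ring on N2 holds a methyl oxadiazole meta to C1, O9 leads through C11 to a difluorobenzyl group, a bromine sits on the ring carbon beside C3, and a methyl group sits on the pyrrole carbon next to N2, on the side away from C8.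

The drawing leaves several things open, and we write them up as questions. Which atoms meet as the rings pass through a common plane? In the flat form N2 lines up with C3, and C10 with C6. How near do they get on each edge? At the transition state, where N2 meets C3, C1···H3 is down to 2.21 Å. On the edge where C10 faces C6, the closest contact at the saddle point is H10···O9 at 2.15 Å. How far does the bond turn between the stationary points, and does the axis itself stretch on the way? The twist about C8-C5 reads 1° at the saddle point, against about 40° in the first minimum and about 45° in the second minimum. At the transition state the torsion angle N2-C8-C5-C6 comes to 178°. C8-C5 is 1.47 Å in the first minimum, 1.48 Å at the saddle point and 1.47 Å in the second minimum. We follow a single passage here. A second flat form, N2 beside C6, was left out. Does the rest of the molecule stay still while the rings turn? A turn about C1-N2 comes with the motion, and C6-O9 turns as well on the way. The potential was trained to match ωB97M-V with def2-TZVPD.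

With the geometry on the board, we turn to the energies, the question we began with. The scale is gas-phase electronic energy, from the starting form. The path carries a 7.9 kcal/mol barrier. The barrier belongs to one initial conformer. And where does the path end, relative to where it began? The end lies 3.4 kcal/mol above the start. The second minimum then sits behind 4.5 kcal/mol for the reverse step.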